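`COC(OC)[CH2:6][C:2][N:1](C)C`

C2, the carbene carbon of the reactant, has two neighbours: N1, which carries two methyl groups, and C6. It bears no hydrogen. C6 is a methylene carbon with H6 and a second hydrogen on it. Its remaining neighbour is the central carbon of a dimethoxymethyl group, which carries one hydrogen and two methoxy groups. Each oxygen of that group stands two bonds from C6, while N1 sits directly on C2. The step as drawn is `COC(OC)[CH2:6][C:2][N:1](C)C>>COC(OC)/[CH:6]=[CH:2]/[N:1](C)C`. As drawn, from left to right, this step is a 1,2-shift of hydrogen in a singlet carbene.

The drawing fixes what has to happen at the reacting atoms. H6 leaves C6 and arrives on C2, so H6-C2 forms and H6-C6 breaks. C6 keeps its second hydrogen and the dimethoxymethyl group, and C2 keeps N1. In the drawn product C6 and C2 share a double bond, so C6-C2 rises to a double bond. Each of these two carbons then holds one hydrogen, and the dimethylamino and dimethoxymethyl groups stand on opposite sides of the double bond. The drawing leaves two matters open: the height of the barrier and the place of the transition state on the path.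

What follows is electronic energy at B3LYP-D3(BJ)/def2-SVP in the gas phase wherever nothing else is named, with each barrier counted from the minimum at the reactant end of the path. By bond order is meant the Wiberg bond order in the IAO basis. The atom to follow along the path is H6, between C6 and C2. At 9% of the stretch of the path in which the bonds change the electronic energy at B3LYP-D3(BJ)/def2-SVP in the gas phase is 10.4 kcal/mol above the minimum at the reactant end of the path, with H6-C2 at 1.75 Å (bond order 0.07), H6-C6 at 1.13 Å (0.84). Where does the transition state lie? The transition state comes at 56% of the stretch of the path in which the bonds change. How high does it stand? The calculation gives a barrier of 30.0 kcal/mol in electronic energy above the minimum at the reactant end of the path at B3LYP-D3(BJ)/def2-SVP in the gas phase, alongside a barrier of 32.1 kcal/mol in electronic energy above the minimum at the reactant end of the path at ωB97M-V/def2-TZVP//B3LYP-D3(BJ)/def2-SVP in the gas phase. How far have the forming and breaking bonds changed at that saddle point? The two forming and breaking bonds have made 53% of their change in bond order at the transition state, on average: by that measure (under 40% early, over 60% late) it is central; where it lies on the way, in per cent of the stretch, is another measure. Along the path the bonds change in one stage.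

On the descent, H6-C2 and H6-C6 are the bonds to read. At 76% of the stretch of the path in which the bonds change the electronic energy at B3LYP-D3(BJ)/def2-SVP in the gas phase is 22.5 kcal/mol above the minimum at the reactant end of the path, with H6-C2 at 1.20 Å (bond order 0.74), H6-C6 at 1.55 Å (0.18). At 76% of that stretch the path is not yet at its end: the energy there lies 56.9 kcal/mol above the minimum at the product end of the path. The step has a reaction energy in electronic energy between the minima at the two ends of the path at B3LYP-D3(BJ)/def2-SVP in the gas phase that comes to -34.4 kcal/mol.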